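`COC(=O)OC[C@@:8]1([Cl:2])[N:1]=[N:9]1>>COC(=O)OC[C:8][Cl:2].[N:1]#[N:9]`

`CCOC(=O)C[C@@:8]1([Cl:2])[N:1]=[N:9]1>>CCOC(=O)C[C:8][Cl:2].[N:1]#[N:9]`

Each of the two reactions drawn here, read from left to right, is a loss of dinitrogen from a diazirine to a carbene.

Both the methoxycarbonyloxy member and the ethoxycarbonyl member start from a three-membered diazirine ring built from one carbon and two nitrogens. In each reactant, the ring carbon C8 carries Cl2 and a methylene carbon, while N1 and N9 are joined by a double bond. The bonds that break are the same in both reactions: C8-N1 and C8-N9. These two breaks open the ring and free N1 and N9 as dinitrogen, in which N1-N9 is drawn as a triple bond. As drawn, no two separate atoms become joined. C8 stays bonded to Cl2 and to the methylene carbon, and it is the carbene carbon of the second product. The one group that differs stands on the methylene carbon. In the methoxycarbonyloxy member, that carbon bears an oxygen atom of a carbonate unit, whose carbonyl carbon also holds a methoxy group. In the ethoxycarbonyl member, it bears the carbonyl carbon of an ethyl ester directly. In both reactions, the methylene carbon next to C8 stands between this group and the ring, and the group itself appears unchanged in the carbene.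

Two barriers that lie 1.0 kcal/mol or less apart count as too close to call; no structure is optimised anew for the other kind of energy: geometries and harmonic frequencies are those of B3LYP-D3(BJ)/def2-SVP; the two barriers have the same kind of zero: the reactant at its lowest located minimum; the level and the medium stay the same throughout: B3LYP-D3(BJ)/def2-SVP, in the gas phase; a free energy here means 298.15 K and an ideal gas at 1 atm for every molecule.

The methoxycarbonyloxy member's barrier stands at 32.0 kcal/mol and the ethoxycarbonyl member's at 34.4 kcal/mol in electronic energy; the methoxycarbonyloxy member's is the lower by 2.4 kcal/mol.

The barriers in free energy are 29.7 kcal/mol for the methoxycarbonyloxy member and 31.7 kcal/mol for the ethoxycarbonyl member, a gap of 2.0 kcal/mol with the methoxycarbonyloxy member as the lower.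

The methoxycarbonyloxy member's barrier moves by -2.3 kcal/mol from electronic energy to free energy, the ethoxycarbonyl member's by -2.7 kcal/mol; the gap between the two, counted as the ethoxycarbonyl member's barrier less the methoxycarbonyloxy member's, changes from +2.4 kcal/mol to +2.0 kcal/mol, by 0.4 kcal/mol.

With 102 pairs of 78 reactions of this class counted, the same change of the kind of energy moves a barrier by 2.3 kcal/mol in the median and a pair's gap by 0.5 kcal/mol, sizes without sign; eight of ten gaps move by 1.2 kcal/mol or less; the order that is called in electronic energy, in 60 pairs, stands in free energy in 50, is turned round in none and is too close to call in 10; the count takes in this pair too.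

With a further pair of the class in view, carry the gap over from electronic energy to free energy unchanged and allow 1.2 kcal/mol, which covers eight cases of ten; a barrier by itself moves by 2.3 kcal/mol in the median, at least twice as far as a gap (0.5 kcal/mol); how true the harmonic treatment is lies outside these numbers.

The gap of this pair moves by 0.4 kcal/mol, which lies within the 1.2 kcal/mol that covers eight cases of ten; the order of the two holds, with the methoxycarbonyloxy member the lower in electronic energy as in free energy.

How often such an estimate holds was counted on some computed cases of the class; for further cases it may hold less often.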